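`N#CC[C:4]1=[C:5](Cl)[CH2:3][O:8][C:2](=O)[CH2:9]1>>N#CC[C:4]([C:5](Cl)=[CH2:3])=[CH2:9].O=[C:2]=[O:8]`

`O=[C:2]1[CH2:9][C:4](c2cccc(Cl)c2)=[C:5](Cl)[CH2:3][O:8]1>>O=[C:2]=[O:8].Clc1cccc([C:4](=[CH2:9])[C:5](Cl)=[CH2:3])c1`

The two reactions drawn here belong to one class: read from left to right, each is a retro-hetero-Diels-Alder loss of carbon dioxide from a 3,6-dihydro-2-pyranone to a diene.

Same in both: a six-membered ring of five carbons and one oxygen, a cyclic ester. Going round it, C2 is the carbonyl carbon, bonded to the ring oxygen O8 and to the methylene C9. C9 is bonded to C4, C4 and C5 share the ring double bond, C5 bears a chlorine, and the methylene C3 links C5 back to O8.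

Two bonds break, the same two in both members: C9-C2 and C3-O8. No bond forms between atoms that were unbonded. C9-C4 rises to a double bond, C5-C3 rises to a double bond, O8-C2 rises to a double bond, and C4-C5 drops to a single bond.

The one change is the group on C4. In the cyanomethyl member it is a methylene bearing a cyano group. In the 3-chlorophenyl member it is a benzene ring bonded directly to C4, with a chlorine at its meta position. Note where this sits: C4 is in neither breaking bond, but it is next to C9, where C9-C2 is lost, and it is an atom of both C9-C4 and C4-C5.

Products, each member: carbon dioxide, built from C2, O8 and the carbonyl oxygen, plus an open-chain diene running C9, C4, C5, C3 and still bearing the group on C4.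

At 1.0 kcal/mol or less a gap counts as too close to call; a barrier means, for both members, the height above the reactant at its lowest located minimum; each structure is the one optimised at B3LYP-D3(BJ)/def2-SVP, whatever the level of its energy; every barrier below is an electronic energy in the gas phase.

At B3LYP/def2-SVP the calculation gives 44.8 kcal/mol for the cyanomethyl member and 41.0 kcal/mol for the 3-chlorophenyl member; the 3-chlorophenyl member's is the lower by 3.8 kcal/mol.

The barriers at B3LYP-D3(BJ)/def2-SVP are 43.7 kcal/mol for the cyanomethyl member and 39.4 kcal/mol for the 3-chlorophenyl member: the two lie 4.3 kcal/mol apart, and the 3-chlorophenyl member has the lower barrier.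

Going from B3LYP/def2-SVP to B3LYP-D3(BJ)/def2-SVP, the barrier of the cyanomethyl member moves by -1.1 kcal/mol, that of the 3-chlorophenyl member by -1.6 kcal/mol; taken as the 3-chlorophenyl member's barrier less the cyanomethyl member's, the gap is -3.8 kcal/mol at B3LYP/def2-SVP and -4.3 kcal/mol at B3LYP-D3(BJ)/def2-SVP, a move of 0.5 kcal/mol.

With 387 pairs of 306 reactions of this class counted, the median size of a barrier's move is 0.9 kcal/mol, that of a gap's move 0.4 kcal/mol; 1.0 kcal/mol or less is the move of eight gaps in ten; of the 253 pairs whose gap is called at B3LYP/def2-SVP, the order at B3LYP-D3(BJ)/def2-SVP is the same in 236, the reverse in none and too close to call in 17; this pair is among those counted.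

Turning to a further pair of the class, carry the gap over from B3LYP/def2-SVP to B3LYP-D3(BJ)/def2-SVP unchanged and allow 1.0 kcal/mol, which covers eight cases of ten; the barriers themselves move at least twice as far: 0.9 kcal/mol in the median against 0.4 kcal/mol; how true either level is lies outside these numbers.

The gap of this pair moves by 0.5 kcal/mol, which lies within the 1.0 kcal/mol that covers eight cases of ten; the pair's order holds: the 3-chlorophenyl member has the lower barrier at B3LYP/def2-SVP and at B3LYP-D3(BJ)/def2-SVP.

How often such an estimate holds was counted on some computed cases of the class; for further cases it may hold less often.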